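The forecaster's first thought on seeing the structures would be that a vinyl carbon should hop from oxygen to nitrogen while the nitrogen-oxygen link stays in place. Let us put the two drawings side by side on the board: the reactant `C=C[N:2](N)[O:5][CH:3]=C` and the product `C=C[N+:2](N)([O-:5])[CH:3]=C`. In the reactant N2 carries an amino group, a vinyl group and O5, and O5 carries the vinyl carbon C3. In the product C3 sits on N2, which now has a formal positive charge, and O5 has a formal negative charge. Two bonds change: N2-C3 forms and C3-O5 breaks. With N2 and O5 joined throughout, the three reacting atoms make a ring of three at the saddle point.

Now the reasoning from the drawings alone. The forecaster reasoned that separating charge in a neutral molecule with no surroundings to help should cost energy. It reasoned that the lone pair on nitrogen would be a weak nucleophile toward an unsaturated carbon, and that the three-membered arrangement would give poor overlap. The forecaster thought the unsaturation of the migrating carbon and the amino group on nitrogen might ease matters somewhat, but it expected the barrier to stay high. The forecaster argued that an energetically costly step should have a late transition state, one that would look like the charge-separated product. The forecaster concluded that the carbon-oxygen bond should be strongly stretched there, and that the nitrogen-carbon bond should already be closer to its final length.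

We turn to what the calculation gives, geometry to begin with. For the forming bond the calculation gives N2-C3 measuring 1.54 Å at the transition state, beside N2-C3 measuring 1.49 Å at the product end of the path. On that distance: the blind forecast of 1.80 Å for N2-C3 at the transition state is 0.26 Å longer than the calculated value. For the breaking bond the calculation gives C3-O5 measuring 1.37 Å at the reactant end of the path and C3-O5 measuring 1.69 Å at the transition state. On that distance: the forecast of 2.05 Å for C3-O5 is 0.36 Å longer than the calculated value. The saddle point carries a single imaginary frequency of 645i cm-1, and within that mode C3-O5 makes up 77% of the stretching of the two forming and breaking bonds in the imaginary mode.

Next we ask how far each bond has come, and for that we need a convention: by bond order is meant the Wiberg bond order in the IAO basis, by charge the IAO charge, at B3LYP-D3(BJ)/def2-SVP. The calculation gives N2-C3 with a bond order of 0.71 at the transition state and C3-O5 with a bond order of 0.50. In terms of progress, N2-C3 stands at 78% of its change in bond order, and C3-O5 stands at 57% of its change in bond order. Over both bonds, on average the two forming and breaking bonds stand at 67% of their change in bond order. On the position of the saddle point along the path: the blind forecast that the transition state would be late holds: the transition state is late.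

The charges can go on the board as well. On oxygen the calculation gives a charge of -0.29 e on O5 at the reactant end of the path and a charge of -0.48 e on O5 at the transition state. On nitrogen it gives a charge of 0.05 e on N2 at the reactant end of the path and a charge of 0.25 e on N2 at the transition state.

What remains is the energy, and here too a convention comes before the value: barriers are counted from the minimum at the reactant end of the path; unless something else is named they are given in electronic energy, in the gas phase, at ωB97M-V/def2-TZVP//B3LYP-D3(BJ)/def2-SVP. Across the whole step the calculation gives a reaction energy in electronic energy between the minima at the two ends of the path at ωB97M-V/def2-TZVP//B3LYP-D3(BJ)/def2-SVP in the gas phase that comes to 21.0 kcal/mol. For the climb to the three-membered saddle point the calculation gives a barrier of 50.3 kcal/mol in electronic energy above the minimum at the reactant end of the path at ωB97M-V/def2-TZVP//B3LYP-D3(BJ)/def2-SVP in the gas phase. On the height of that climb: the blind forecast of 55.0 kcal/mol for the barrier in electronic energy above the minimum at the reactant end of the path at ωB97M-V/def2-TZVP//B3LYP-D3(BJ)/def2-SVP in the gas phase lies 4.7 kcal/mol over the calculated value.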